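The forecaster thought first of the ester bridge across the bicycle. The step as drawn is `C[C:3]1=[CH:1][C@H:9]2[CH:2]=[C:10](c3ccccc3)[C@@H:11]1[C:5](=O)[O:4]2>>O=[C:5]=[O:4].C[c:3]1[cH:11][c:10](-c2ccccc2)[cH:2][cH:9][cH:1]1`. The step drawn here, read from left to right, is a retro-Diels-Alder loss of carbon dioxide from the bicyclic adduct of a 2-pyrone and an alkyne.

Read the left side atom by atom. C5 is the carbonyl carbon of the lactone; it is bonded to C11 on one side and, through O4, to C9 on the other. C11 and C9 are the two bridgeheads. Between them run two bridges of two carbons each. One is made of C3 and C1, joined by a double bond, with a methyl group on C3. The other is made of C10 and C2, also joined by a double bond, with a phenyl group on C10. The third bridge is the ester group itself. Two bonds break, C11-C5 and C9-O4. The six carbons C11, C3, C1, C9, C2 and C10 stay behind as a ring that keeps the methyl and phenyl groups, and C5 leaves with its two oxygens as carbon dioxide.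

The forecaster reasoned that the new benzene ring and the carbon dioxide would release a great deal of energy. It concluded that the transition state should come early on that account. The forecaster thought that C9-O4 would be the weaker of the two bonds. Its cleavage should be helped by the ester oxygen lone pairs and by the allylic position of C9. The forecaster argued that C11-C5 would be the stronger bond, and mistakenly counted on the phenyl-bearing C10 next door to spread out whatever developed at C11; a charge or radical at C11 can spread to C2 and C1, but not onto C10 or into its phenyl group. Both bonds were expected to be strongly stretched at the transition state. The forecaster reasoned that C11-C5 would have to stretch the further, since a carbon-carbon bond would start from a longer resting length. For the height of the climb, the forecaster judged that mild heating would be enough. The gain of the new ring and the conjugation with the phenyl group should lower the barrier further.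

Now to the calculation, and to the carbon-carbon bond of the bridge. The computed structures have C11-C5 at 1.54 Å at the reactant end of the path and C11-C5 at 1.70 Å at the transition state. The forecast of 2.20 Å for C11-C5 came out 0.50 Å too long.

Next comes the carbon-oxygen bond of the bridge, with C9-O4 at 1.47 Å at the reactant end of the path and C9-O4 at 1.95 Å at the transition state. On this bond, the forecast of 2.10 Å for C9-O4 came out 0.15 Å too long, which counts as a hit. The guess that C11-C5 would stretch further than C9-O4 did not hold.

How far has each bond come? By bond order is meant the Wiberg bond order in the IAO basis, by charge the IAO charge, at B3LYP-D3(BJ)/def2-SVP. The two breaking bonds show a bond order of 0.70 for C11-C5 at the transition state and a bond order of 0.44 for C9-O4. C11-C5 has covered 23% of the way to its product bond order, and C9-O4 has covered 50% of the way to its product bond order. The two breaking bonds have made 37% of their change in bond order on average. The blind forecast that the transition state would be early holds: the transition state is early. Along the path C9-O4 changes before C11-C5, and the path runs in one stage.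

The ring and the departing group can be read the same way. Around C9 the ring carries a bond order of 1.18 for C2-C9 at the transition state and a bond order of 1.17 for C9-C1. Around C11 it has a bond order of 1.06 for C11-C10 and a bond order of 1.06 for C11-C3. The two double bonds of the drawing stand at a bond order of 1.63 for C10-C2 and a bond order of 1.68 for C3-C1. In the leaving group the calculation has a bond order of 1.39 for O4-C5.

That leaves the energy. Unless something else is named, an energy here is an electronic energy at ωB97M-V/def2-TZVP on geometries from B3LYP-D3(BJ)/def2-SVP in the gas phase, and a barrier is counted from the minimum at the reactant end of the path. The step as a whole comes with a reaction energy in electronic energy between the minima at the two ends of the path at ωB97M-V/def2-TZVP//B3LYP-D3(BJ)/def2-SVP in the gas phase that comes to -44.8 kcal/mol. The climb to the transition state is a barrier in electronic energy above the minimum at the reactant end of the path at ωB97M-V/def2-TZVP//B3LYP-D3(BJ)/def2-SVP in the gas phase that comes to 17.5 kcal/mol. The blind forecast of 25.0 kcal/mol for the barrier in electronic energy above the minimum at the reactant end of the path at ωB97M-V/def2-TZVP//B3LYP-D3(BJ)/def2-SVP in the gas phase came out 7.5 kcal/mol too high.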